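`C[N-:1][N+:8]#[C:6]C(F)(F)F.O=C[CH:3]=[CH2:2]`

Bonds to make: C6-C3 and N1-C2, both between the two molecules of `C[N-:1][N+:8]#[C:6]C(F)(F)F.O=C[CH:3]=[CH2:2]>>C[N:1]1[N:8]=[C:6](C(F)(F)F)[C@@H:3](C=O)[CH2:2]1`. The step drawn here, read from left to right, is a 1,3-dipolar cycloaddition of a nitrile imine to an alkene.

Left side, the nitrile imine: N1 carries the methyl group and the formal minus charge, N8 carries the formal plus charge, and N8 is triple-bonded to C6, which bears the trifluoromethyl group. The other molecule on that side is an alkene aldehyde: C2 is the methylene end of the double bond, and C3 is its other carbon, with one hydrogen and the aldehyde group on it. Right side, one molecule: a five-membered ring of N1, N8, C6, C3 and C2. Bonds to break: none as drawn. C3-C2 drops to a single bond. C6-N8 is triple on the left and double on the right, and both formal charges are gone from the drawing. N1 is now a neutral ring nitrogen, its three neighbours being the methyl carbon, N8 and C2. C6 has N8, C3 and the trifluoromethyl group around it. C3 is a stereocentre in the product, with hydrogen, the aldehyde group, C6 and C2 as its four substituents.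

Each reaction energy is taken between the separate, relaxed molecules of the two sides; electronic energies in the gas phase are used throughout; one set of geometries, optimised at B3LYP-D3(BJ)/def2-SVP, serves both levels. From M06-2X/def2-TZVP to ωB97M-V/def2-TZVP this step's reaction energy goes from -67.4 kcal/mol to -70.4 kcal/mol; the shift is -3.0 kcal/mol. For this class (323 counted steps), the median shift is -3.4 kcal/mol and eight of ten fall between -4.1 kcal/mol and -2.9 kcal/mol; among those counted, this step lies inside that span. Given a further step of the class, the reaction energy at ωB97M-V/def2-TZVP is estimated as the one at M06-2X/def2-TZVP less 3.4 kcal/mol, usually to within 0.7 kcal/mol, that span's farthest reach from its median; it is the shift's spread that the margin measures: how near either level comes to the true value is another matter. Worked on this step, -67.4 kcal/mol less 3.4 kcal/mol makes -70.8 kcal/mol; the value computed at ωB97M-V/def2-TZVP is -70.4 kcal/mol, a gap of 0.4 kcal/mol, inside the margin.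

How often such an estimate holds was counted on some computed cases of the class; for further cases it may hold less often.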